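`CC(=O)[c:9]1cc[c:1]([O:11][CH2:5]/[CH:4]=[CH:3]/C)[cH:10][cH:2]1`

How does the chain on O11 end up on the ring carbon C10, and how high is the climb?

Start with what the drawing gives you. O11 sits on the ring carbon C1 and carries a chain that starts at the methylene end C5. Along that chain C4 and C3 share the double bond, and C3 bears a methyl group. C10 is a ring neighbour of C1 and carries a hydrogen. C2 lies next to C10, and C9, which bears the acetyl group, stands opposite C1 across the ring. Written out, the step is `CC(=O)[c:9]1cc[c:1]([O:11][CH2:5]/[CH:4]=[CH:3]/C)[cH:10][cH:2]1>>CC(=O)[C:9]1=[CH:2][C@H:10]([C@H:3](C)[CH:4]=[CH2:5])[C:1](=[O:11])C=C1`.

The step drawn here, read from left to right, is a Claisen-type [3,3]-sigmatropic rearrangement of an allyl vinyl or allyl aryl ether, sulfide or amine.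

In the drawing, C10-C3 forms and O11-C5 breaks. C1-O11 rises to a double bond, C5-C4 rises to a double bond, and C4-C3 drops to a single bond.

Now, what would one expect from these structures alone? The forecaster pictured a single concerted stage through the ring of six atoms. It reasoned that the ether bond would be weak and that giving up the benzene ring would delay carbon-carbon bonding. O11-C5 should then change earlier than C10-C3. The forecaster expected the product to lie level with the ether or above it, so the transition state should sit in the middle of the path. The forecaster judged the boat arrangement a penalty on the barrier, and it expected the methyl group and the acetyl group to add to that barrier.

Now to the calculation, with two conventions to settle: energies are given in electronic energy at B3LYP-D3(BJ)/def2-SVP in the gas phase and a barrier is counted from the minimum at the reactant end of the path, unless something else is named. Also, the charges are IAO charges and the bond orders are of Wiberg's kind, in the IAO basis.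

Keep your eye on C10-C3 and O11-C5 along the path: 26% of the way along the stretch of the path in which the bonds change, the electronic energy at B3LYP-D3(BJ)/def2-SVP in the gas phase lies 29.1 kcal/mol above the minimum at the reactant end of the path; C10-C3 measures 2.63 Å (bond order 0.08), O11-C5 measures 1.92 Å (0.54).

Where does the transition state lie? 59% of the stretch of the path in which the bonds change lies before the transition state. The blind forecast that the transition state would be central holds: early or late is judged here by the bond orders: on average the two forming and breaking bonds have come 60% of their way at the transition state (early under 40%, late over 60%), which makes it central; the place on the way, in per cent of the stretch, is a second measure.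

How high does it stand? One figure is a barrier of 43.0 kcal/mol in electronic energy above the minimum at the reactant end of the path at ωB97M-V/def2-TZVP//B3LYP-D3(BJ)/def2-SVP in the gas phase. The path's own figure is a barrier of 36.2 kcal/mol in electronic energy above the minimum at the reactant end of the path at B3LYP-D3(BJ)/def2-SVP in the gas phase. The blind forecast of 40.0 kcal/mol for the barrier in electronic energy above the minimum at the reactant end of the path at B3LYP-D3(BJ)/def2-SVP in the gas phase proved 3.8 kcal/mol too high.

Do the two bonds change together or one after the other? The blind forecast that O11-C5 would change before C10-C3 along the path holds: along the path O11-C5 changes before C10-C3. O11-C5 reaches half of its change at 31% of the stretch of the path in which the bonds change, and C10-C3 reaches half of its change at 69% of that stretch. As for the stages of the change, the blind forecast that the path would run in one stage holds: along the path the bonds change in one stage.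

Now look at C10-C3 and O11-C5 once more: 98% of the way along the stretch of the path in which the bonds change, the electronic energy at B3LYP-D3(BJ)/def2-SVP in the gas phase lies 26.8 kcal/mol above the minimum at the reactant end of the path; C10-C3 measures 1.68 Å (bond order 0.84), O11-C5 measures 2.71 Å (0.02).

From the point at 98% of that stretch the energy has 10.4 kcal/mol yet to fall to the minimum at the product end of the path. The whole step comes with a reaction energy that comes to 16.4 kcal/mol in electronic energy between the minima at the two ends of the path at B3LYP-D3(BJ)/def2-SVP in the gas phase. This step's numbers are for its boat transition state.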